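Which groups stand on the reacting atoms? The whole change is `C[O:1][C:7][CH2:5]C1CCC1>>C[O:1]/[CH:7]=[CH:5]/C1CCC1`. On the left side, C7 has just two bonds, one to the methoxy oxygen O1 and one to C5, and it carries no hydrogen. Its neighbour C5 carries two hydrogens, one of them H5, and a cyclobutyl group, a ring of four carbons. On the right side, O1 is still on C7, the ring is still on C5, and the former H5 is bonded to C7.

The step drawn here, read from left to right, is a 1,2-shift of hydrogen in a singlet carbene.

Which bonds change? Read from the drawing, H5-C7 forms and H5-C5 breaks. C5-C7 rises to a double bond in the same step.

Where do the structures come from? The saddle point and the minima on both sides were optimised at B3LYP-D3(BJ)/def2-SVP. Every other level below is a single point on those geometries.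

How high is the barrier at the geometry's own level? What follows is electronic energy at B3LYP-D3(BJ)/def2-SVP in the gas phase wherever nothing else is named, with each barrier counted from the reactant at its lowest located minimum. On that footing the step faces a barrier of 20.7 kcal/mol in electronic energy above the reactant at its lowest located minimum at B3LYP-D3(BJ)/def2-SVP in the gas phase.

What do the other levels give for the same structures? Keeping the functional of the geometry and changing the basis set, the calculation arrives at a barrier of 23.4 kcal/mol in electronic energy above the reactant at its lowest located minimum at B3LYP-D3(BJ)/6-31G(d)//B3LYP-D3(BJ)/def2-SVP in the gas phase. The next basis set brings a barrier of 21.6 kcal/mol in electronic energy above the reactant at its lowest located minimum at B3LYP-D3(BJ)/def2-TZVP//B3LYP-D3(BJ)/def2-SVP in the gas phase. Moving on to the second functional, the step has a barrier of 20.8 kcal/mol in electronic energy above the reactant at its lowest located minimum at M06-2X/6-311+G(d,p)//B3LYP-D3(BJ)/def2-SVP in the gas phase. Its partner entry is a barrier of 20.6 kcal/mol in electronic energy above the reactant at its lowest located minimum at M06-2X/def2-TZVP//B3LYP-D3(BJ)/def2-SVP in the gas phase. The third functional comes with a barrier of 21.5 kcal/mol in electronic energy above the reactant at its lowest located minimum at ωB97M-V/def2-TZVP//B3LYP-D3(BJ)/def2-SVP in the gas phase.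

How do the two ends of the step stand to each other? The geometry's own level has a reaction energy of -50.2 kcal/mol in electronic energy between the separate, relaxed molecules of the two sides at B3LYP-D3(BJ)/def2-SVP in the gas phase. Beside it stand a reaction energy of -48.8 kcal/mol in electronic energy between the separate, relaxed molecules of the two sides at B3LYP-D3(BJ)/6-31G(d)//B3LYP-D3(BJ)/def2-SVP in the gas phase and a reaction energy of -49.1 kcal/mol in electronic energy between the separate, relaxed molecules of the two sides at B3LYP-D3(BJ)/def2-TZVP//B3LYP-D3(BJ)/def2-SVP in the gas phase. The next pair consists of a reaction energy of -49.1 kcal/mol in electronic energy between the separate, relaxed molecules of the two sides at M06-2X/6-311+G(d,p)//B3LYP-D3(BJ)/def2-SVP in the gas phase and a reaction energy of -49.6 kcal/mol in electronic energy between the separate, relaxed molecules of the two sides at M06-2X/def2-TZVP//B3LYP-D3(BJ)/def2-SVP in the gas phase. The remaining level has a reaction energy of -46.9 kcal/mol in electronic energy between the separate, relaxed molecules of the two sides at ωB97M-V/def2-TZVP//B3LYP-D3(BJ)/def2-SVP in the gas phase.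

How far does each barrier stand from the one at the geometry's own level? Taking the levels in the order used above, set against B3LYP-D3(BJ)/def2-SVP, B3LYP-D3(BJ)/6-31G(d)//B3LYP-D3(BJ)/def2-SVP raises the barrier, counted from the reactant at its lowest located minimum, by 2.7 kcal/mol, both in electronic energy in the gas phase. Next, set against B3LYP-D3(BJ)/def2-SVP, B3LYP-D3(BJ)/def2-TZVP//B3LYP-D3(BJ)/def2-SVP moves the barrier, counted from the reactant at its lowest located minimum, by 0.9 kcal/mol, which counts as about the same, both in electronic energy in the gas phase. With the second functional, set against B3LYP-D3(BJ)/def2-SVP, M06-2X/6-311+G(d,p)//B3LYP-D3(BJ)/def2-SVP moves the barrier, counted from the reactant at its lowest located minimum, by 0.1 kcal/mol, which counts as about the same, both in electronic energy in the gas phase. Its partner entry reads the same way: set against B3LYP-D3(BJ)/def2-SVP, M06-2X/def2-TZVP//B3LYP-D3(BJ)/def2-SVP moves the barrier, counted from the reactant at its lowest located minimum, by 0.1 kcal/mol, which counts as about the same, both in electronic energy in the gas phase. For the third functional, set against B3LYP-D3(BJ)/def2-SVP, ωB97M-V/def2-TZVP//B3LYP-D3(BJ)/def2-SVP moves the barrier, counted from the reactant at its lowest located minimum, by 0.8 kcal/mol, which counts as about the same, both in electronic energy in the gas phase.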